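The reaction as drawn, `FC(F)(F)[C:1]1=[CH:8][CH2:4]O[CH2:6]1>>FC(F)(F)[c:1]1[cH:8][cH:4]o[cH:6]1.[H][H]`, puts a trifluoromethyl group on C1, one of the two alkene carbons of the starting ring, and a single hydrogen on the other alkene carbon, C8. The ring has five members: C1, C8, C4, the oxygen and C6. C4 and C6 are the two methylene carbons, and each of them is bonded to the ring oxygen. C6 is also bonded to C1, which places the trifluoromethyl group one bond away from that methylene carbon. C4 is also bonded to C8, which carries hydrogen as its only substituent, and this methylene carbon therefore has no such group next to it.

The hydrogens that leave are H4 on C4 and H6 on C6, one from each methylene carbon, and each of these carbons keeps its other hydrogen. C4 and C6 are linked through the oxygen on one side of the ring and through C8 and C1 on the other. Read as bookkeeping, the step takes two hydrogens off the ring and leaves all five ring atoms in place. H4-C4 breaks, C6-H6 breaks, and in the same step H4-H6 forms. The two hydrogens leave as one molecule, `[H][H]`. Within the ring, C8-C1 drops to a single bond, and C4-C8 and C1-C6 each rise to a double bond. No bond to the oxygen breaks or forms as drawn. The ring that results is the furan `FC(F)(F)[c:1]1[cH:8][cH:4]o[cH:6]1`, with the trifluoromethyl group still on C1 and one hydrogen on each of the other three carbons.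

How high is the saddle point that joins these structures?

Energies are electronic, at B3LYP-D3(BJ)/def2-SVP; the barrier is counted from the minimum at the reactant end of the path; each number in a solvent rests on single points at the gas-phase geometries and is set against the gas phase; 0.5 kcal/mol or less counts as about the same. The calculation finds a barrier of 51.8 kcal/mol in the gas phase for this step. For acetonitrile, the conductor-like model raises the barrier by 0.3 kcal/mol; SMD raises it by 0.4 kcal/mol: both count as about the same as in the gas phase. For toluene, the conductor-like model raises the barrier by 0.1 kcal/mol; SMD raises it by 0.4 kcal/mol: both count as about the same as in the gas phase. In the conductor-like model the barrier comes out about the same in acetonitrile and in toluene: 0.2 kcal/mol apart. Charges are IAO charges. The named atoms are the ring carbons C1, C8, C4 and C6 and the hydrogens H4 and H6: H4-C4 and C6-H6 break, H4-H6 forms, C4-C8 and C1-C6 rise to double bonds, and C8-C1 drops to a single bond. At the transition state the named atoms bear 0.22 e less charge, signs aside, than at the reactant end of the path. In every 100 steps computed alike whose named atoms bear over 0.10 e less charge, signs aside, at the transition state, acetonitrile in the conductor-like model lowers the barrier in 31, raises it in 34 and leaves it about the same in 35: this step belongs to the 35 with about the same barrier; in SMD acetonitrile leaves this step's barrier about the same.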